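`CCC[C:5]([CH:4]=[CH2:9])=[CH2:8].CO/[CH:3]=[CH:6]/C#N`

A propyl group sits on C5, an inner carbon of the diene, and C5 also carries the methylene end C8. The other methylene end, C9, is attached to C4, which bears a hydrogen. On the alkene partner, C3 carries a methoxy group and C6 a cyano group. The step as drawn is `CCC[C:5]([CH:4]=[CH2:9])=[CH2:8].CO/[CH:3]=[CH:6]/C#N>>CCC[C:5]1=[CH:4][CH2:9][C@@H:6](C#N)[C@H:3](OC)[CH2:8]1`.

The step drawn here, read from left to right, is a Diels-Alder reaction.

Which bonds have to change? Two bonds form, C9-C6 and C8-C3, and they close a ring of six atoms. C4-C5 rises to a double bond, while C9-C4, C5-C8 and C6-C3 each drop to a single bond.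

How high should the barrier be? The forecaster reasoned that the propyl group should make the diene slightly richer in electrons. The forecaster argued that the cyano group should pull density out of the alkene and that the methoxy group should feed density back. It expected this alkene to be noticeably less reactive than one bearing the cyano group alone. It expected a barrier somewhat above that of a simple activated dienophile with a plain diene.

How far downhill should the step lie? The forecaster reasoned that turning two pi bonds into two sigma bonds and closing a six-membered ring should make the reaction strongly downhill. It expected the lost conjugation in the alkene and mild contacts in the ring to trim this a little.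

What does the climb cost? Here energies are given in electronic energy at ωB97M-V/def2-TZVP//B3LYP-D3(BJ)/def2-SVP in the gas phase and a barrier is counted from the separated molecules, unless something else is named. The computed transition state is endo, with the cyano group as reference. The calculation places it at a barrier of 26.4 kcal/mol at ωB97M-V/def2-TZVP//B3LYP-D3(BJ)/def2-SVP in the gas phase, in electronic energy, above the separated molecules. The blind forecast of 23.0 kcal/mol for the barrier in electronic energy above the separated molecules at ωB97M-V/def2-TZVP//B3LYP-D3(BJ)/def2-SVP in the gas phase was 3.4 kcal/mol too low.

Does that number depend on the kind of energy? Zero-point energy brings a barrier of 27.5 kcal/mol at ωB97M-V/def2-TZVP//B3LYP-D3(BJ)/def2-SVP in the gas phase, in electronic energy with zero-point energy, above the separated molecules. Enthalpy gives a barrier of 26.9 kcal/mol at ωB97M-V/def2-TZVP//B3LYP-D3(BJ)/def2-SVP in the gas phase, in enthalpy, above the separated molecules.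

The free energy of activation is the free-energy difference between the saddle point and the starting molecules, the quantity that governs the rate of a step. The harmonic treatment gives a barrier of 40.2 kcal/mol at ωB97M-V/def2-TZVP//B3LYP-D3(BJ)/def2-SVP in the gas phase, in free energy (harmonic, 1 atm), above the separated molecules. Treating the low modes after Grimme gives a barrier of 41.2 kcal/mol at ωB97M-V/def2-TZVP//B3LYP-D3(BJ)/def2-SVP in the gas phase, in free energy (low modes after Grimme, 1 atm), above the separated molecules.

Then comes the standard state. The low-mode treatment arrives at a barrier of 39.3 kcal/mol at ωB97M-V/def2-TZVP//B3LYP-D3(BJ)/def2-SVP in the gas phase, in free energy (low modes after Grimme, 1 M), above the separated molecules. The harmonic treatment arrives at a barrier of 38.3 kcal/mol at ωB97M-V/def2-TZVP//B3LYP-D3(BJ)/def2-SVP in the gas phase, in free energy (harmonic, 1 M), above the separated molecules.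

Where does the step lead? The path ends with a reaction energy of -30.7 kcal/mol at ωB97M-V/def2-TZVP//B3LYP-D3(BJ)/def2-SVP in the gas phase, in electronic energy, between the minima at the two ends of the path. The geometry level gives a reaction energy of -26.9 kcal/mol at B3LYP-D3(BJ)/def2-SVP in the gas phase, in electronic energy, between the minima at the two ends of the path. The separated molecules give a reaction energy of -42.5 kcal/mol at ωB97M-V/def2-TZVP//B3LYP-D3(BJ)/def2-SVP in the gas phase, in electronic energy, between the separate, relaxed molecules of the two sides. The blind forecast of -37.0 kcal/mol for the reaction energy in electronic energy between the separate, relaxed molecules of the two sides at ωB97M-V/def2-TZVP//B3LYP-D3(BJ)/def2-SVP in the gas phase was 5.5 kcal/mol too high.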